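Bonds to make and break, read off `[CH2:4]=[CH:3][CH:9]=[CH2:7].C1CC[C:5](=[S:1])C1>>C1CC[C:5]2(C1)[CH2:4][CH:3]=[CH:9][CH2:7][S:1]2`: C4-C5 and C7-S1 are the two to make, and what gets broken is the double-bond part of C4-C3, C9-C7 and C5-S1. As drawn, from left to right, this step is a hetero-Diels-Alder reaction of a diene with a thiocarbonyl compound. The diene `[CH2:4]=[CH:3][CH:9]=[CH2:7]` is butadiene, a bare chain of four carbons, C4, C3, C9 and C7. Its ends C4 and C7 are methylene ends with two hydrogens each, and the inner carbons C3 and C9 carry one hydrogen each. The partner `[S:1]=[C:5]1CCCC1` is cyclopentanethione, a five-membered carbon ring in which C5 is the thiocarbonyl carbon. C5 carries two ring methylene groups besides S1, and S1 is terminal, bonded to C5 alone. C4 bonds to the carbon end of that group and C7 to the sulfur end. C3-C9, drawn single in the diene, rises to a double bond. The product `[CH:9]1=[CH:3][CH2:4][C:5]2(CCCC2)[S:1][CH2:7]1` has a new six-membered ring containing sulfur: C5 is now a spiro carbon shared with the five-membered ring and bears C4 and S1 besides its two ring methylene groups, and S1 now bears C5 and C7. Measured from the separated molecules, the two barriers share one level, B3LYP-D3(BJ)/def2-SVP, which also gave geometries and harmonic frequencies; each gas counts as ideal, 1 atm, 298.15 K; in this class two molecules meet at the saddle point. Three terms lead from the electronic barrier to the free energy of activation: zero-point energy, thermal enthalpy, and minus the temperature times the entropy, each as a change. +13.9 kcal/mol: that is the correction of this step, whose barrier is 10.2 kcal/mol in electronic energy and 24.1 kcal/mol in free energy. At the saddle point the two partners travel and tumble as one body; the free motion that is lost shows in the entropy term, +12.7 kcal/mol by itself. 148 steps counted for the class: a median correction of +14.7 kcal/mol, four in five between +13.8 kcal/mol and +15.8 kcal/mol; this step's correction lies inside that range. Expect a further step's barrier in free energy to be its electronic barrier plus 14.7 kcal/mol, with a margin of 1.1 kcal/mol, as in at least four of five counted steps of the class. Here: 24.9 kcal/mol by the sum, 24.1 kcal/mol by the calculation: 0.8 kcal/mol apart, inside the margin.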